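A discussion of this case has to begin with what was available to the forecaster: two structures, the bonds that change, the level, the medium and the question asked. It had no energy, no distance and no bond order from the calculation. The step as drawn is `c1cc(/[CH:6]=[CH:8]\[CH2:3][O:5][C:7]#[N:4])ccn1>>c1cc([C@@H:6]([N:4]=[C:7]=[O:5])[CH:8]=[CH2:3])ccn1`.

As drawn, from left to right, this step is a [3,3]-sigmatropic rearrangement of an allylic cyanate or thiocyanate to an isocyanate or isothiocyanate.

The reactant can be read from one end to the other. C6 carries the pyridine ring and is double-bonded to C8. C8 is joined to the methylene carbon C3, C3 is joined to O5, and O5 is joined to C7, which is triple-bonded to N4. In the product, N4 stands on C6, and C6 has become a stereocentre that bears the pyridine ring. N4-C6 forms and O5-C3 breaks. C3-C8 rises to a double bond, and C8-C6 drops to a single bond. In the group that migrates, C7-O5 rises to a double bond, and N4-C7 drops to a double bond.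

The forecaster reasoned that the isocyanate should be much more stable than the cyanate. It concluded that the step should be clearly exothermic and that the transition state should lie early. An early transition state would have O5-C3 only moderately stretched and N4-C6 still long. The forecaster thought that the pyridine ring would conjugate with the C6-C8 double bond in the reactant and would raise the barrier a little. It argued that the same ring should stabilise radical or cationic character developing at C6, which would favour a long N4-C6 distance. The forecaster concluded with one figure for the barrier and one for each of the two distances.

The height of the step is the first matter to settle, and unless the sentence names something else, read every energy as electronic energy at ωB97M-V/def2-TZVP on geometries from B3LYP-D3(BJ)/def2-SVP in the gas phase and every barrier as measured from the minimum at the reactant end of the path. The calculation gives a barrier of 20.1 kcal/mol at ωB97M-V/def2-TZVP//B3LYP-D3(BJ)/def2-SVP in the gas phase, in electronic energy, above the minimum at the reactant end of the path. The blind forecast of 24.0 kcal/mol for the barrier in electronic energy above the minimum at the reactant end of the path at ωB97M-V/def2-TZVP//B3LYP-D3(BJ)/def2-SVP in the gas phase proved 3.9 kcal/mol too high. The whole step comes to a reaction energy of -25.0 kcal/mol at ωB97M-V/def2-TZVP//B3LYP-D3(BJ)/def2-SVP in the gas phase, in electronic energy, between the minima at the two ends of the path.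

The geometry comes next, beginning with the bond that breaks. O5-C3 starts from an O5-C3 distance of 1.47 Å at the reactant end of the path and reaches an O5-C3 distance of 2.04 Å at the transition state. The forecast of 1.95 Å for O5-C3 proved 0.09 Å too short, which counts as a hit. The bond that forms is best traced from the other side of the path, which ends with an N4-C6 distance of 1.44 Å at the product end of the path, while the optimised structure of the saddle has an N4-C6 distance of 2.51 Å at the transition state. The forecast of 2.25 Å for N4-C6 proved 0.26 Å too short.

Next come bond orders and charges, and by bond order is meant the Wiberg bond order in the IAO basis, by charge the IAO charge, at B3LYP-D3(BJ)/def2-SVP. For the two bonds named in the drawing, the structure has a bond order of 0.34 for O5-C3 at the transition state and a bond order of 0.15 for N4-C6. Within the migrating group it has a bond order of 1.52 for C7-O5 and a bond order of 2.39 for N4-C7. Along the carbon chain it has a bond order of 1.42 for C3-C8 and a bond order of 1.51 for C8-C6.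

The charges are best read in pairs, atom by atom. The nitrogen pairs a charge of -0.32 e on N4 at the reactant end of the path with a charge of -0.42 e on N4 at the transition state. The oxygen pairs a charge of -0.29 e on O5 at the reactant end of the path with a charge of -0.38 e on O5 at the transition state. At the methylene carbon the pair is a charge of -0.04 e on C3 at the reactant end of the path and a charge of -0.11 e on C3 at the transition state. At the ring-bearing carbon it is a charge of -0.11 e on C6 at the reactant end of the path and a charge of -0.01 e on C6 at the transition state.

The remaining question is how the two drawn bond changes relate to each other. O5-C3 stands at 61% of its change in bond order, and N4-C6 stands at 16% of its change in bond order. On average the two forming and breaking bonds stand at 38% of their change in bond order, and the calculation reports a synchronicity of 0.41 at the transition state. At the transition state, O5-C3 is further along than N4-C6, and along the path O5-C3 changes before N4-C6. Along the path the bonds change in one stage. On the position of the transition state along the path, the blind forecast that the transition state would be early holds: this is an early transition state.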